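Start with what the forecaster could see, and what stayed hidden. On view were the drawn structures, the list of bonds that change, and the method to be used. Hidden was every number of the calculation. The reactant is `C[C@:9]1(C2CC2)[CH2:8][O:7][O:5][O:3]1`, a five-membered ring made of two carbons and three oxygens. C9 bears a methyl group and a cyclopropyl group, while C8 is a methylene. What has to happen? C9-C8 breaks and O5-O7 breaks. The ring comes apart into `[CH2:8]=[O:7]`, which takes O7 and C8 along, and `C/[C:9](=[O+:3]\[O-:5])C1CC1`, built on C9, O3 and O5.

How did the forecaster get from there to numbers? The forecaster reasoned that the methyl and cyclopropyl groups on C9 would stabilise the positive character developing at that carbon. It reasoned that this help, with the release of the ring, should bring the barrier down. The forecaster thought of the peroxide bond as the weak link of the ring, so it expected O5-O7 to be stretched further than C9-C8 at the saddle point. Both bonds were expected to be pulled past their resting lengths, with neither of them gone. From that the forecaster concluded that the transition state would be central.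

Now follow the calculation, beginning with geometry. Take the carbon-carbon bond. The optimised ring has C9-C8 measuring 1.56 Å at the reactant end of the path, and the saddle point has C9-C8 measuring 1.86 Å at the transition state. On that distance: the forecast of 2.10 Å for C9-C8 was 0.24 Å too long. And the peroxide bond? It starts with O5-O7 measuring 1.43 Å at the reactant end of the path, and you find O5-O7 measuring 2.06 Å at the transition state. The forecast of 2.20 Å for O5-O7 was 0.14 Å too long, which counts as a hit.

How far have the two bonds come by then? You need a convention here: by bond order is meant the Wiberg bond order in the IAO basis, by charge the IAO charge, at B3LYP-D3(BJ)/def2-SVP. In those terms C9-C8 stands at 43% of its change in bond order at the transition state, and O5-O7 stands at 66% of its change in bond order. Averaged, the two breaking bonds have made 54% of their change in bond order on average. As for where the saddle point lies, the blind forecast that the transition state would be central holds: this is a central transition state.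

That leaves the height of the climb. A word on the energies before you read it: the level is ωB97M-V/def2-TZVP//B3LYP-D3(BJ)/def2-SVP in the gas phase and the energies are given in electronic energy, unless something else is named; a barrier is counted from the minimum at the reactant end of the path. Opening the ring costs a 25.1 kcal/mol barrier in electronic energy above the minimum at the reactant end of the path at ωB97M-V/def2-TZVP//B3LYP-D3(BJ)/def2-SVP in the gas phase. Set against this, the blind forecast of 15.0 kcal/mol for the barrier in electronic energy above the minimum at the reactant end of the path at ωB97M-V/def2-TZVP//B3LYP-D3(BJ)/def2-SVP in the gas phase was 10.1 kcal/mol too low. ωB97M-V/def2-TZVP puts the barriers of this class too high, and here B3LYP-D3(BJ)/def2-SVP happens to be the better guide: in the gas phase it gives this step an electronic barrier of 15.4 kcal/mol above the minimum at the reactant end of the path.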